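`C[B:8](C)[O:6][C:2](C1CC1)=[CH2:4].C[CH:5]=[O:1]`

Look at the ring of six atoms in which the bonds change, O1, C5, C4, C2, O6 and B8, and read the step that runs through it: `C[B:8](C)[O:6][C:2](C1CC1)=[CH2:4].C[CH:5]=[O:1]>>C[B:8](C)[O:1][C@H:5](C)[CH2:4][C:2](C1CC1)=[O:6]`. As drawn, from left to right, this step is an aldol addition of a boron enolate to an aldehyde over a ring of six in which boron passes from the enolate's oxygen to the aldehyde's.

What do you have on the left? Two separate molecules, the enolate `[CH2:4]=[C:2]([O:6][B:8](C)C)C1CC1` and the aldehyde `C[CH:5]=[O:1]`. In the enolate, B8 is bonded to O6, O6 is bonded to C2, and C2 is doubly bonded to the methylene end C4. In the aldehyde, C5 is doubly bonded to O1. And on the right? One molecule, the ketone `CB(C)O[C@H](C)CC(=O)C1CC1`, with boron on the oxygen that came from the aldehyde.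

Which bonds are new on the product side? C4-C5 forms, joining the two carbon chains, and B8-O1 forms. Which bond is gone? O6-B8 breaks. The drawing also changes three bond orders: C4-C2 drops to a single bond, O1-C5 drops to a single bond, and C2-O6 rises to a double bond.

What sits at the reacting atoms? A cyclopropyl ring stands on C2, two methyl groups stand on B8, and a methyl group stands on C5. On the product side, C5 is a stereocentre, drawn with one defined configuration.

Each reaction energy is the difference between the separate, relaxed molecules of the two sides: what the product side has, less what the reactant side has; a single level serves throughout, B3LYP-D3(BJ)/def2-SVP in the gas phase, for geometries and harmonic frequencies too; the class is one in which two molecules become one. A correction of +4.0 kcal/mol leads from this step's reaction energy of -33.1 kcal/mol in electronic energy to -29.1 kcal/mol with zero-point energy. Every vibration keeps some energy even at absolute zero, its zero-point energy; where two molecules join, part of their translation and rotation turns into new vibrations, which add to the product side's zero-point energy. Leaving the class aside and counting all 22,029 computed steps in which two molecules become one, none larger than 28 non-hydrogen atoms, the median correction is +4.5 kcal/mol, four in five from +3.4 kcal/mol to +5.6 kcal/mol; for a similar step of a class not counted here: add 4.5 kcal/mol to its electronic reaction energy; margin 1.1 kcal/mol. That count is mostly of cycloadditions, though, and a whole class of any kind can lie outside its margin. Narrowed to this class (54 counted steps) the median correction is +4.2 kcal/mol and four in five fall between +3.5 kcal/mol and +4.8 kcal/mol; the step told here stands inside that range. The reaction energy with zero-point energy of a further step of this class is estimated by its electronic reaction energy plus 4.2 kcal/mol, the margin being 0.7 kcal/mol, that range's farthest reach from its median; what the margin covers is the correction's spread, not the error of a reaction energy. For this step the coarser estimate is -28.6 kcal/mol, the computed value -29.1 kcal/mol: 0.5 kcal/mol away, inside the coarser rule's margin of 1.1 kcal/mol. By the class's median, -33.1 kcal/mol plus 4.2 kcal/mol, the estimate for this step is -28.9 kcal/mol: a gap of 0.2 kcal/mol to the computed -29.1 kcal/mol, inside the class's margin of 0.7 kcal/mol; of the two the class's rule lands nearer.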